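The question: which bonds are new and which are gone in the step `C[C:9]([CH3:8])=[C:4](C)[N-:6][N+:5]#[C:3]c1ccc([N+](=O)[O-])cc1>>C[C:9](=[CH2:8])/[C:4](C)=[N:6]\[N:5]=[CH:3]\c1ccc([N+](=O)[O-])cc1`, and what correction belongs to this step, judged from the count of molecules and then from its class?

On the left stands `C[C:9]([CH3:8])=[C:4](C)[N-:6][N+:5]#[C:3]c1ccc([N+](=O)[O-])cc1`, in which the nitrile carbon C3 carries a phenyl ring with a nitro group para to C3, and no hydrogen. C8 is a methyl carbon on C9, and C9 is double-bonded to C4, which is bonded to N6. N6 bears the formal negative charge, N5 bears the formal positive charge, and N5-C3 is drawn as a triple bond.

The step drawn here, read from left to right, is a [1,6] shift of hydrogen from a methyl group, cis to the dipole on the far carbon of the vinyl group, to the nitrile carbon of an N-vinyl nitrile imine, giving an azine.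

This shift is one of two rival steps of this nitrile imine, and this calculation does not show it to beat the other, ring closure to a 4H-pyrazole.

On the right stands `[CH2:8]=[C:9](C)/[C:4](C)=[N:6]\[N:5]=[CH:3]\c1ccc([N+](=O)[O-])cc1`, with the formal charges on N5 and N6 gone. Each side of the step holds one molecule, and both molecules hold the same atoms. The one new bond is H8-C3, which puts a hydrogen on C3. The one bond lost is H8-C8, which leaves C8 as a methylene end with two hydrogens. The remaining changes run along the chain from C8 to C3. C8-C9 rises to a double bond. C9-C4 drops to a single bond. C4-N6 rises to a double bond. N5-C3 is a double bond on the right, where the left side has a triple bond.

The class is one in which one molecule becomes another; a reaction energy here is the product side's energy less the reactant side's, taken between the reactant and the product, each at its lowest located minimum; a single level serves throughout, B3LYP-D3(BJ)/def2-SVP in the gas phase, for geometries and harmonic frequencies too. For this step the calculation gives a reaction energy of -20.5 kcal/mol in electronic energy and of -19.6 kcal/mol with zero-point energy: its correction is +0.9 kcal/mol. Zero-point energy is what vibrations hold even at absolute zero, and the correction is its change from the reactant side to the product side; as many molecules leave as entered, and what changes is how stiff the vibrations are. Whatever the class, over 17,607 computed steps in which one molecule becomes another, the largest with 26 non-hydrogen atoms, the corrections centre on a median of 0.0 kcal/mol, with four in five between -0.9 kcal/mol and +1.9 kcal/mol; for any such step of a class not counted here the rule by the count of molecules lets the electronic reaction energy stand as the estimate; margin 1.9 kcal/mol. In this one class 99 steps are counted: median correction +0.7 kcal/mol, four fifths of them between +0.3 kcal/mol and +1.0 kcal/mol; the step told here stands inside that range. Knowing the class sharpens the estimate: add 0.7 kcal/mol to the electronic reaction energy of a further step to reach the one with zero-point energy, margin 0.4 kcal/mol (how far that range reaches from its median: at least four in five of the counted steps stay within that margin); a margin here is on the correction alone, not on the reaction energy's own accuracy; 0.4 kcal/mol on a median correction of 0.7 kcal/mol: more than half: what the class adds for a further step is the direction of the correction more than a number. Here the rule by the count of molecules leaves -20.5 kcal/mol as it stands, and the calculation gives -19.6 kcal/mol: a gap of 0.9 kcal/mol, inside that rule's margin of 1.9 kcal/mol. With the class's median instead, -20.5 kcal/mol plus 0.7 kcal/mol makes -19.8 kcal/mol, 0.2 kcal/mol away from the computed -19.6 kcal/mol, inside the class's margin of 0.4 kcal/mol; of the two the class's rule lands nearer. On the same geometries the more reliable ωB97M-V/def2-TZVP gives this step an electronic reaction energy of -29.9 kcal/mol.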